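`C[S:3]C.[CH3:9][Br:4]`

Believe only what is drawn, to begin with. S3 carries two methyl groups and no formal charge. C9 is a methyl carbon whose only neighbours are three hydrogens and Br4. The reaction as drawn is `C[S:3]C.[CH3:9][Br:4]>>C[S+:3](C)[CH3:9].[Br-:4]`. The step drawn here, read from left to right, is a bimolecular alkylation of a sulfide by an alkyl halide to a sulfonium salt. S3-C9 forms and C9-Br4 breaks, and the drawing leaves a positive formal charge on S3 and a negative one on Br4.

What could be argued from these structures alone? The forecaster reasoned that the sulfur lone pair would attack C9 from the side opposite Br4. It reasoned that a methyl carbon should be about as easy to attack as any, and that bromide should be a good leaving group. The forecaster argued that charge would still have to be built from two neutral partners, and that this should cost energy. The forecaster expected the two bonds to change together, since neither should happen in isolation. It judged that the transition state would be central. A smooth path over a single saddle was expected, in one stage with no intermediate plateau.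

Each of those claims now needs testing, and the test needs its conventions. What follows is electronic energy at B3LYP-D3(BJ)/ma-def2-SVP (with p functions on hydrogen) in a conductor-like polarizable continuum model of acetonitrile wherever nothing else is named, with each barrier counted from the complex of the two partners; the geometries were optimised in that medium too. Bond orders are Wiberg bond orders in the IAO basis.

Look at S3 and C9: how far apart do they stand, and what bond order does C9-Br4 carry? At 4% of the stretch of the path in which the bonds change the electronic energy at B3LYP-D3(BJ)/ma-def2-SVP (with p functions on hydrogen) in a conductor-like polarizable continuum model of acetonitrile is 3.4 kcal/mol above the complex of the two partners, with S3-C9 at 2.89 Å (bond order 0.06), C9-Br4 at 2.04 Å (0.92).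

And further on, at C9 itself, what do S3-C9 and C9-Br4 show? At 46% of that stretch the energy is 12.3 kcal/mol, with S3-C9 at 2.45 Å (bond order 0.40), C9-Br4 at 2.44 Å (0.51).

Is that point really the saddle? The transition state comes at 46% of the stretch of the path in which the bonds change. The blind forecast that the transition state would be central holds: judged by how far the bond changes have come at the transition state, 45% on average (under 40% early, over 60% late), the transition state is central; the per cent of the stretch says where it lies on the way, which is another measure.

At what point of the stretch is each bond halfway? S3-C9 is half changed at 53% of the stretch of the path in which the bonds change, and C9-Br4 is half changed at 47% of that stretch. On the matter of sequence, the blind forecast that the two bonds would change together along the path comes close, but the numbers lean slightly against exact synchrony: they put C9-Br4 a little ahead, though not by enough on every measure for a firm call.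

How high is this saddle, and does one functional suffice to say so? The calculation gives a barrier of 17.6 kcal/mol in electronic energy above the complex of the two partners at ωB97M-V/def2-TZVP//B3LYP-D3(BJ)/ma-def2-SVP (with p functions on hydrogen) in a conductor-like polarizable continuum model of acetonitrile. Next to it stands a barrier of 12.3 kcal/mol in electronic energy above the complex of the two partners at B3LYP-D3(BJ)/ma-def2-SVP (with p functions on hydrogen) in a conductor-like polarizable continuum model of acetonitrile. The blind forecast of 20.0 kcal/mol for the barrier in electronic energy above the complex of the two partners at B3LYP-D3(BJ)/ma-def2-SVP (with p functions on hydrogen) in a conductor-like polarizable continuum model of acetonitrile was 7.7 kcal/mol too high.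

Is the saddle anywhere near the bottom of the path? At 46% of the stretch of the path in which the bonds change the path is not yet at its end: the energy there lies 23.1 kcal/mol above the minimum at the product end of the path. The computed balance is a reaction energy of -10.8 kcal/mol in electronic energy between the minima at the two ends of the path at B3LYP-D3(BJ)/ma-def2-SVP (with p functions on hydrogen) in a conductor-like polarizable continuum model of acetonitrile. The blind forecast that the path would run in one stage holds: the path has a single stage.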